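Which bonds change in `C[c:8]1[cH:4][cH:3]c(=O)o[cH:5]1.CC(C)(C)[C:7]#[CH:2]>>CC(C)(C)[C:7]1=[CH:2][C@H:5]2OC(=O)[C@@H:3]1[CH:4]=[C:8]2C`, and what does the barrier of this step come to?

The bonds to be made are C3-C7 and C5-C2, two new carbon-carbon bonds. As drawn, from left to right, this step is a Diels-Alder reaction of a 2-pyrone with an alkyne.

Let us read the two molecules. The pyrone is a six-membered ring of five carbons and one oxygen. Going round from the ring oxygen, we meet the carbonyl carbon, which carries an oxygen outside the ring, then C3 and C4, each bearing a hydrogen, then C8, which bears a methyl group, then C5, which bears a hydrogen and is bonded to the ring oxygen. Drawn with localised bonds, C3-C4 and C8-C5 are double bonds and C4-C8 is the single bond between them. C3 and C5 are the two ends of that four-carbon stretch: C3 stands next to the carbonyl carbon, C5 next to the ring oxygen. The alkyne is a terminal one: C2 bears a hydrogen, and C7 bears a tert-butyl group.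

The labels give the pairing: C3 bonds to C7, the carbon with the tert-butyl group, and C5 bonds to C2, the carbon with the hydrogen. C3-C4 drops to a single bond, C8-C5 drops to a single bond, and C4-C8 rises to a double bond. The triple bond C7-C2 becomes a double bond. New in the product is a six-membered carbon ring, C3, C4, C8, C5, C2, C7, with the carbonyl carbon and the ring oxygen as a bridge between C3 and C5, now saturated carbons with one hydrogen each.

Electronic energies in the gas phase, barriers from the separated molecules; both levels on geometries from B3LYP-D3(BJ)/def2-SVP. This step's barrier reads 18.5 kcal/mol at B3LYP-D3(BJ)/def2-SVP and 23.2 kcal/mol at ωB97M-V/def2-TZVP, a move by +4.7 kcal/mol. In its class, 77 steps computed alike, the same change comes to +4.7 kcal/mol in the median and to between +4.0 kcal/mol and +8.1 kcal/mol in eight of ten: this step lies inside that span. Add the class's median to a barrier at B3LYP-D3(BJ)/def2-SVP: in eight of ten or more of these steps the sum lay within 3.4 kcal/mol of the barrier at ωB97M-V/def2-TZVP; on a next step of the class allow for as much. On this step itself 18.5 kcal/mol with the median added gives 23.2 kcal/mol, 0.0 kcal/mol from the 23.2 kcal/mol at ωB97M-V/def2-TZVP: within that allowance; taken as it is, the barrier at B3LYP-D3(BJ)/def2-SVP misses that at ωB97M-V/def2-TZVP by 4.7 kcal/mol; this step is itself among the 77 steps counted.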